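Question: in the step `CN(C)[C:3]([N-:7][N+:5]#[C:4]C)=[O:8]>>CN(C)[c:3]1[n:7][n:5][c:4](C)[o:8]1`, which bonds are new, which are gone, and what does the calculation say of this step and of a further step of its class?

On the left, C4 carries a methyl group and is triple-bonded to N5, which bears a formal positive charge; N7, bonded to N5, bears a formal negative charge and is joined to C3; C3 carries a dimethylamino group and is double-bonded to O8.

The step drawn here, read from left to right, is a ring closure of an N-acyl nitrile imine to a 1,3,4-oxadiazole.

The product is a five-membered ring with no formal charges. C4-O8 is the new bond, and it closes the chain O8, C3, N7, N5, C4 into that ring. No bond is gone between the two sides. C3-O8 drops to a single bond. N7-C3 rises to a double bond. C4-N5, triple on the left, is double on the right.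

A reaction energy is the difference between the reactant and the product, each at its lowest located minimum; both levels are run on one set of geometries, from B3LYP-D3(BJ)/def2-SVP; all energies are electronic energies in the gas phase.

This step's reaction energy is -23.1 kcal/mol at B3LYP-D3(BJ)/def2-SVP and -23.3 kcal/mol at B3LYP-D3(BJ)/def2-TZVP; that is a shift of -0.2 kcal/mol.

In this class, with 134 steps counted, the median shift is +0.9 kcal/mol and eight of ten fall between +0.1 kcal/mol and +1.4 kcal/mol; this step is among those counted and lies under that span.

On a further step of the class, the class's rule gives its reaction energy at B3LYP-D3(BJ)/def2-TZVP as the one at B3LYP-D3(BJ)/def2-SVP plus 0.9 kcal/mol, give or take 0.8 kcal/mol (how far the span above reaches from its median); the margin tells how well the one level can stand in for the other in this class, not how accurate either is.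

Applied to this step, the rule turns -23.1 kcal/mol into -22.2 kcal/mol (plus 0.9 kcal/mol), where B3LYP-D3(BJ)/def2-TZVP gives -23.3 kcal/mol, 1.1 kcal/mol away, outside the margin. This step's reaction energy is better taken from ωB97M-V/def2-TZVP, which on the same geometries gives -32.0 kcal/mol.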